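Here is today's case, and as you read it, watch what sits on the reacting atoms: `O=[C:7]=[CH:5]Br.C1C[CH:6]=[CH:4]O1>>O=[C:7]1[C@H:5](Br)[C@H:6]2CCO[C@@H:4]12`. The step drawn here, read from left to right, is a [2+2] cycloaddition of a ketene with an alkene to a cyclobutanone. What do you see at each atom? In the ketene, C7 carries the oxygen and is doubly bonded to C5, and C5 bears the bromine and one hydrogen. The partner is a five-membered ring with one ring oxygen: C4 and C6 are its double-bonded carbons, C4 stands next to that oxygen, and C6 stands next to a ring methylene. Which bonds change? Two bonds form, C5-C6 and C7-C4. C5-C7 drops to a single bond, and C4-C6 drops to a single bond. What is new in the product? A four-membered ring of C7, C5, C6 and C4 shares C4-C6 with the five-membered ring, and C7 is now its ketone carbon. The geometries come from B3LYP-D3(BJ)/def2-SVP; the barriers, electronic energies in the gas phase, count from the separated molecules. At B3LYP/def2-SVP this step's barrier is 24.4 kcal/mol, at B3LYP-D3(BJ)/def2-SVP 18.2 kcal/mol: a move by -6.2 kcal/mol. The moves of 80 steps computed alike in its class have the median -6.1 kcal/mol; eight of ten moves range from -7.0 kcal/mol to -5.1 kcal/mol: this step lies inside that span. The class's median added to the barrier at B3LYP/def2-SVP estimates the barrier at B3LYP-D3(BJ)/def2-SVP for a next step computed alike, 1.0 kcal/mol being the allowance: eight of ten or more of the steps counted came within the allowance. Left as it stands, this step's 24.4 kcal/mol at B3LYP/def2-SVP lies 6.2 kcal/mol from its barrier at B3LYP-D3(BJ)/def2-SVP; after the median is added the sum, 18.3 kcal/mol, stands 0.1 kcal/mol away, within the allowance. This step is itself among the 80 steps counted.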